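`CCC[C:7]1=[CH:4][CH2:2][S:6](=O)(=O)[CH2:9][CH:1]=[C:3]1C`

Notes to self on this one. Start at the sulfur: S6 carries two doubly bonded oxygens and is held between the methylene carbons C2 and C9; next along the ring, C4 and C1 each bear one hydrogen, while C7 carries a propyl group and C3 a methyl group. Drawn out, the step is `CCC[C:7]1=[CH:4][CH2:2][S:6](=O)(=O)[CH2:9][CH:1]=[C:3]1C>>CCC/[C:7]([CH:4]=[CH2:2])=[C:3](\C)[CH:1]=[CH2:9].O=[S:6]=O`. The step drawn here, read from left to right, is a cheletropic loss of sulfur dioxide from a 2,7-dihydrothiepine 1,1-dioxide to a hexa-1,3,5-triene whose middle double bond is cis along the chain. In the triene that forms, the chain runs cis through the middle double bond, so the two other groups on that bond, one of them a methyl group, stand cis to each other; whether the bond is labelled E or Z depends only on the priority ranks of its groups. On the left stands one molecule, `CCC[C:7]1=[CH:4][CH2:2][S:6](=O)(=O)[CH2:9][CH:1]=[C:3]1C`, a seven-membered ring of one sulfur and six carbons. On the right stand two: the open-chain triene `[CH2:9]=[CH:1]/[C:3](C)=[C:7](\[CH:4]=[CH2:2])CCC` and sulfur dioxide `O=[S:6]=O`, which holds S6 and its two oxygens. Both C2-S6 and C9-S6 are gone on the right, and the ring is open. No two atoms that were unbonded on the left are joined on the right. The change in the carbon chain is one of bond order: C2-C4 rises to a double bond, C7-C3 rises to a double bond and C1-C9 rises to a double bond, while C4-C7 drops to a single bond and C3-C1 drops to a single bond. C2 and C9, the old methylene carbons, are now the two ends of the triene, and C7 and C3 hold its middle double bond. A reaction energy here is the product side's energy less the reactant side's, taken between the separate, relaxed molecules of the two sides; throughout this class one molecule becomes two; everything here is at B3LYP-D3(BJ)/def2-SVP in the gas phase, the geometries and harmonic frequencies too; 298.15 K, every species an ideal gas at 1 atm. This step has an electronic reaction energy of 17.6 kcal/mol; in free energy it stands at -0.3 kcal/mol: a correction of -17.9 kcal/mol. One molecule ends as two, so vibration has turned into free motion: the entropy term alone comes to -15.3 kcal/mol; the remaining -2.6 kcal/mol of the correction comes from zero-point energy and thermal enthalpy. For the 8,144 computed steps of whatever class in which one molecule becomes two, the largest with 24 non-hydrogen atoms, the middle one of the corrections is -15.1 kcal/mol; four in five stay between -17.1 kcal/mol and -13.3 kcal/mol; for a step whose class is not counted, that gives: electronic reaction energy less 15.1 kcal/mol, margin 2.0 kcal/mol. The margin is too narrow for some kinds of splitting, though, which take off about 18 kcal/mol. Narrowed to this class (137 counted steps) the median correction is -18.0 kcal/mol and four in five fall between -18.7 kcal/mol and -17.6 kcal/mol; the step told here stands inside that range. The reaction energy in free energy of a further step of this class is estimated by its electronic reaction energy less 18.0 kcal/mol, the margin being 0.7 kcal/mol, as far as that range reaches from the median; such a margin covers the correction alone and says nothing of how accurate either reaction energy is. On this step the coarser rule gives 2.5 kcal/mol against -0.3 kcal/mol computed: 2.8 kcal/mol apart, outside the coarser rule's margin of 2.0 kcal/mol. Worked with the class's median, 17.6 kcal/mol less 18.0 kcal/mol comes to -0.4 kcal/mol, 0.1 kcal/mol from the computed -0.3 kcal/mol, inside the class's margin of 0.7 kcal/mol; on this step the class's rule is the closer of the two. For steps of this kind the more reliable ωB97M-V/def2-TZVP puts the electronic reaction energy about 7 kcal/mol higher than B3LYP-D3(BJ)/def2-SVP does, which would make it about +25 kcal/mol for this step. In free energy that makes about +7 kcal/mol, which is uphill, not downhill.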